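Which bonds change in this step, and what does its barrier say about a next step of its class?

Let us begin with the groups, read straight off the drawing: `[NH:3]=[CH2:9].CC(C)(O)[CH:8]([OH:5])[CH2:6]C>>C[CH2:6][CH2:9][NH2:3].CC(C)(O)[CH:8]=[O:5]`. A class means here the same pattern of bonds that form, break or change their order, between the same elements; its members are steps of two public data sets, computed anew.

Now take the two molecules in turn. One partner is methanimine, the simplest imine. Its C9 is a methylene end, doubly bonded to N3, and N3 carries a single hydrogen. The other partner is a diol with its two hydroxyl groups on neighbouring carbons. Look at C8, which carries four groups: one hydrogen, the hydroxyl group made up of O5 and H5, an ethyl group joined through its methylene carbon C6, and a neighbouring carbon. That neighbouring carbon holds two methyl groups and the other hydroxyl group, and its own bonds stay as drawn on both sides of the reaction. C6 carries two hydrogens and the methyl group that ends the ethyl chain.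

Next, count the changes. Two bonds form, C9-C6 and N3-H5. Two bonds break, C8-C6 and O5-H5. C8-O5 rises to a double bond, and C9-N3 drops to a single bond. All six changes belong to the same step. At the saddle point the reacting atoms form a ring of six atoms: C8, C6, C9, N3, H5 and O5.

The products are propylamine and a hydroxy aldehyde. In the amine, C9 now bears C6, and N3 bears two hydrogens, one of them the former H5. In the aldehyde, C8 bears O5 as a carbonyl oxygen and keeps its hydrogen.

Both barriers are electronic energies in the gas phase, counted from the separated molecules, on geometries from B3LYP-D3(BJ)/def2-SVP. This step's barrier is 59.9 kcal/mol at B3LYP/def2-SVP and 52.9 kcal/mol at B3LYP-D3(BJ)/def2-SVP: it moves by -7.0 kcal/mol. The 130 steps of its class computed alike show -6.7 kcal/mol in the median for that change, eight of ten between -8.1 kcal/mol and -5.5 kcal/mol: this step lies inside that span. A next step of this class computed alike: its barrier at B3LYP/def2-SVP plus the class's median, give or take 1.4 kcal/mol, is what to expect at B3LYP-D3(BJ)/def2-SVP: it held in eight of ten or more of these steps. On this step itself 59.9 kcal/mol with the median added gives 53.2 kcal/mol, 0.3 kcal/mol from the 52.9 kcal/mol at B3LYP-D3(BJ)/def2-SVP: within that allowance; taken as it is, the barrier at B3LYP/def2-SVP misses that at B3LYP-D3(BJ)/def2-SVP by 7.0 kcal/mol; this step is itself among the 130 steps counted.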